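A: How high is the barrier in this step?

B: Let us read the drawing first. `[Pd+:5](<-[P:3](C)(C(C)(C)C)C(C)(C)C)(<-[OH:6][B-:4]1([c:2]2ccc(cc2)F)OCCO1)[c:1]1cc(C)cn2c1nc(c(S(c1ccccc1)(=O)=O)/c2=N\[H])SC>>[Pd:5](<-[P:3](C(C)(C)C)(C(C)(C)C)C)(<-[OH:6][B:4]1OCCO1)([c:2]1ccc(cc1)F)[c:1]1c2n(cc(C)c1)/c(c(S(=O)(c1ccccc1)=O)c(n2)SC)=N/[H]` What happens here is an aryl transfer from boron to palladium (a transmetalation).

A: Which method gives the numbers?

B: Behind both geometries and energies stands OrbMol v2, a neural network potential.

A: What sits on palladium and on boron?

B: Pd5 carries the positive charge and holds a heteroaryl through C1, a fused pair of six-membered rings bearing a methyl, a methylthio group, a phenylsulfonyl group and an imine. O6, a hydroxyl oxygen, sits on B4 and gives both electrons to Pd5. The phosphine is di-tert-butylmethylphosphine, bound through P3. B4 carries the negative charge and holds O6, the fluorophenyl ring through C2, and the two oxygens of a five-membered ring closed by two carbons. The drawing leaves it out, but C2 bridges B4 and Pd5 from the start.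

A: Before the numbers, give me the blind forecast.

B: The forecaster saw a cationic, square-planar palladium and a tetracoordinate, electron-rich boron whose bond to C2 was already long and polarised. It judged that the fluoroaryl ring already leaned its ipso carbon towards the electrophilic metal, so that much of the reorganisation was done in the starting minimum. Charge separation, it reasoned, drove the step forward, as the metal was neutralised and boron relaxed to a neutral, three-coordinate centre held by three oxygens. It expected a modest barrier, kept from vanishing by strain in the four-membered ring of Pd5, O6, B4 and C2 and by the strong hold of the phosphine on the site opposite it. It weighed the electron-poor heteroaryl, which kept the metal electrophilic, against the fluorine, which slightly reduced the nucleophilicity of C2. For the product it foresaw a neutral diaryl palladium with a weakened oxygen donor, and it judged the new sigma bond and the planar boron enough to make the step clearly exothermic. At the transition state it pictured the forming bond a little longer than its final value and the breaking bond moderately stretched.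

A: What did the calculation find?

B: Energies are gas-phase electronic energy, counted from the first minimum, unless noted. The search reached a saddle point 12.6 kcal/mol above the start in electronic energy. The path began from a single starting conformer. The guess for the barrier in electronic energy, 9.0 kcal/mol, came out 3.6 kcal/mol too low. The same step carries a free energy barrier of 11.9 kcal/mol at 298 K (low modes treated after Grimme).

A: Where does the end lie?

B: Counted from the start, the final form is 1.2 kcal/mol lower in electronic energy. The guess for the end minus the start in electronic energy, -15.0 kcal/mol, ended up 13.8 kcal/mol too low. In free energy at 298 K the end lies at -2.0 kcal/mol against the start. The final form faces a return barrier of 13.8 kcal/mol in electronic energy.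

A: And the bonds?

B: C2 leaves B4 for Pd5. Pd5-C2 reads 2.14 Å in the transition state, against 2.34 Å at the start and 2.03 Å at the end. The guess for the forming bond at the saddle point, 2.27 Å, came out 0.13 Å too long. C2-B4 is 1.64 Å at the start and 2.03 Å at the saddle point. On the breaking bond at the transition state the forecaster offered 1.88 Å, which is 0.15 Å too short. At the saddle point B4-O6 is 1.46 Å; it is 1.56 Å at the start and 1.39 Å at the end. The angle C2-Pd5-O6 is 69° at the start, 80° in the transition structure and 88° at the end. Around Pd5, C2 faces P3 and O6 faces C1 at the saddle point. Pd5-P3 goes from 2.28 Å through 2.33 Å at the transition state to 2.41 Å. Pd5-C1 stays at 1.98 Å throughout.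

A: Which reference stands behind the method?

B: The potential stands in for ωB97M-V with def2-TZVPD.

A: How far does this account reach?

B: This is one step of the cycle, from a complex taken as formed.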